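The step as drawn is `Clc1ccc(-c2cc[n:9][c:5]([N:7]=[N+:2]=[N-:1])c2)cc1>>Clc1ccc(-c2cc[n:9]3[n:1][n:2][n:7][c:5]3c2)cc1`. One bond has to be made, N9-N1, joining the ring nitrogen to the terminal nitrogen of the azide group, and no bond has to break outright. Two neighbouring bonds, N2-N1 and C5-N7, also have to be watched. The step drawn here, read from left to right, is an azide-tetrazole ring closure. The azide group stands on C5, next to N9, and the chlorophenyl group stands on the ring carbon opposite N9. The product carries a new five-membered ring fused to the six-membered one.

A sceptic needs several things settled here. How close are N9 and N1 at the saddle point? How far has each of the bonds named above changed in computed bond order by then? Does the charge on the two ends of the new bond shift? Throughout, the bond orders are of Wiberg's kind, in the IAO basis and the charges are IAO charges, at B3LYP-D3(BJ)/def2-SVP.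

The optimised transition state has an N9-N1 distance of 1.98 Å at the transition state, and the path ends with an N9-N1 distance of 1.35 Å at the product end of the path. The saddle point itself shows an N9-N1 bond order of 0.45 at the transition state, beside an N2-N1 bond order of 2.09 and a C5-N7 bond order of 1.18. Where between reactant and product does this point lie? N9-N1 stands at 37% of its change in bond order, and the transition state is early.

Now the charges on the two ends. The ring nitrogen carries -0.32 e on N9 at the reactant end of the path and -0.19 e on N9 at the transition state. The azide end carries -0.13 e on N1 at the reactant end of the path and -0.07 e on N1 at the transition state.

Does any intermediate interrupt the way from one side to the other? The path has a single stage.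

What remains is the cost of the climb and the place where the step ends. Here, unless something else is named, an energy here is an electronic energy at ωB97M-V/def2-TZVP on geometries from B3LYP-D3(BJ)/def2-SVP in the gas phase, and a barrier is counted from the reactant at its lowest located minimum. Reaching the saddle point takes a barrier in electronic energy above the reactant at its lowest located minimum at ωB97M-V/def2-TZVP//B3LYP-D3(BJ)/def2-SVP in the gas phase that comes to 20.2 kcal/mol. The step closes with a -4.0 kcal/mol reaction energy in electronic energy between the separate, relaxed molecules of the two sides at ωB97M-V/def2-TZVP//B3LYP-D3(BJ)/def2-SVP in the gas phase.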